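The question is what the barrier of this step comes to, and what that figure means when one saddle point can be quoted as several numbers.

In `C[CH:4]=[N+:8]=[N-:5].COC(=O)[C:7]#[N:1]>>COC(=O)[C:7]1=[N:1][N:5]=[N:8][C@@H:4]1C`, C4 is the carbon end of the diazo compound and carries a methyl group and a hydrogen. It is bonded to the central N8, which bears the formal positive charge, and N5 at the outer end bears the formal negative charge. In the other molecule, C7 carries the ester group and is joined by a triple bond to N1, the bare end of the cyano group.

As drawn, from left to right, this step is a 1,3-dipolar cycloaddition of a diazo compound to a nitrile.

Two bonds form, C4-C7 and N5-N1. The product holds a ring of five atoms: C4, N8, N5, N1 and C7. In that ring C4-N8 drops to a single bond, and C7-N1 is drawn as a double bond. The methyl group stays on C4 and the ester group stays on C7.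

How high does the saddle point between these two ends stand? Does the figure move when the energy is taken at another level on the same geometries? And where does the step end?

Any figure for this barrier names a kind of energy, a zero, a level and a medium. Here, unless something else is named, an energy here is an electronic energy at ωB97M-V/def2-TZVP on geometries from B3LYP-D3(BJ)/def2-SVP in the gas phase, and a barrier is counted from the separated molecules. The step has to pass a barrier in electronic energy above the separated molecules at ωB97M-V/def2-TZVP//B3LYP-D3(BJ)/def2-SVP in the gas phase that comes to 10.2 kcal/mol.

The same saddle point can now be taken through other levels, with its geometry left untouched. In the calculation, the barrier in electronic energy above the separated molecules in the gas phase, always with the saddle point and the minima on both sides as optimised at B3LYP-D3(BJ)/def2-SVP, comes to 7.3 kcal/mol at B3LYP-D3(BJ)/def2-SVP, 11.3 kcal/mol at B3LYP/6-31G(d), 7.9 kcal/mol at PBE0-D3(BJ)/def2-TZVP, 10.3 kcal/mol at ωB97X-D/6-311+G(d,p) and 10.2 kcal/mol at ωB97M-V/def2-TZVP.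

Three of these levels can be set directly against the level that supplied the geometries. What does the first comparison give? Set against B3LYP-D3(BJ)/def2-SVP, B3LYP/6-31G(d)//B3LYP-D3(BJ)/def2-SVP raises the barrier, counted from the separated molecules, by 4.0 kcal/mol, both in electronic energy in the gas phase. And the second comparison? Set against B3LYP-D3(BJ)/def2-SVP, PBE0-D3(BJ)/def2-TZVP//B3LYP-D3(BJ)/def2-SVP moves the barrier, counted from the separated molecules, by 0.6 kcal/mol, which counts as about the same, both in electronic energy in the gas phase. The third comparison concerns a further functional and basis set. Set against B3LYP-D3(BJ)/def2-SVP, ωB97X-D/6-311+G(d,p)//B3LYP-D3(BJ)/def2-SVP raises the barrier, counted from the separated molecules, by 3.0 kcal/mol, both in electronic energy in the gas phase.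

That leaves the end of the step, the ring product.

The step has a reaction energy in electronic energy between the minima at the two ends of the path at B3LYP-D3(BJ)/def2-SVP in the gas phase that comes to -12.1 kcal/mol.

The step has a reaction energy in electronic energy between the minima at the two ends of the path at ωB97M-V/def2-TZVP//B3LYP-D3(BJ)/def2-SVP in the gas phase that comes to -18.5 kcal/mol.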